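What happens at the saddle point of oxygen transfer when one group on the ring is exchanged for another?

The nitro member is drawn as `O=[N+]([O-])[C:10]1=[CH:8]CCC1.C[C:7](=[O:4])[O:9][OH:5]>>O=[N+]([O-])[C@:10]12CCC[C@H:8]1[O:5]2.C[C:7]([OH:4])=[O:9]`. The bromo member has the same partner, `C[C:7](=[O:4])[O:9][OH:5]`, and differs in one group: its ring is `Br[C:10]1=[CH:8]CCC1`. That group stands directly on C10, one of the two atoms of the ring double bond, and C10 is an atom that gains a bond. C10-O5 and C8-O5 form, O5-O9 and O5-H5 break, and H5-O4 forms. C10-C8 drops to a single bond, O9-C7 rises to a double bond and C7-O4 drops to a single bond. Does the exchange alter the barrier? Does it touch only the bond at C10, or also the bonds further from the group?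

Take the barrier to begin with. The setting, unless another is named: electronic energy, ωB97M-V/def2-TZVP//B3LYP-D3(BJ)/def2-SVP, the gas phase, with a barrier measured from the separated molecules. Across the pair, from the bromo member to the nitro member the barrier in electronic energy above the separated molecules at ωB97M-V/def2-TZVP//B3LYP-D3(BJ)/def2-SVP in the gas phase goes up by 2.5 kcal/mol, from 24.0 kcal/mol to 26.5 kcal/mol.

What do the two transition states look like? Charges are IAO charges and bond orders are Wiberg bond orders in the IAO basis, at B3LYP-D3(BJ)/def2-SVP. The transition state is early in both members.

The group stands on C10. The bond to ask about next is C10-O5. How long is it in each member? C10-O5 at the transition state of the bromo member, 2.32 Å, is longer than that bond at the transition state of the nitro member, 2.14 Å. And the charge on the atom that carries the group? The charge on C10 at the transition state of the bromo member, -0.01 e, is more negative than that at the transition state of the nitro member, 0.11 e.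

The partner of C10 in the double bond is C8. How does C8-O5 stand beside C10-O5 within each member? C8-O5 at the transition state of the bromo member, 1.92 Å, is shorter than C10-O5, 2.32 Å, and at the transition state of the bromo member, C8-O5 is further along than C10-O5. C10-O5 at the transition state of the nitro member, 2.14 Å, is longer than C8-O5, 1.92 Å.

What charges sit on C8 and on O5, the atom in transit? The charge on C8 at the transition state of the nitro member, 0.01 e, is more positive than that at the transition state of the bromo member, -0.03 e, and the charge on O5 at the transition state of the bromo member, -0.38 e, is more negative than that at the transition state of the nitro member, -0.35 e.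

And the bonds that break at O5? The two members are about the same in the C8-O5 distance, the O5-H5 distance, the O5-O9 distance, the charge on H5, the charge on O9 and the charge on O4, all at the transition state.

How does O5-O9 stand against the transfer of H5? O5-O9 is further along than H5-O4 at the transition state of the bromo member, and O5-O9 is further along than H5-O4 at the transition state of the nitro member.

Where does each member end up? The reaction energy in electronic energy between the separate, relaxed molecules of the two sides at ωB97M-V/def2-TZVP//B3LYP-D3(BJ)/def2-SVP in the gas phase for the bromo member, -53.0 kcal/mol, is lower than that for the nitro member, -51.8 kcal/mol.

That leaves H5 on its way from O5 to O4. How far is H5 from O4 at each saddle point? H5-O4 at the transition state of the bromo member, 1.65 Å, is longer than that bond at the transition state of the nitro member, 1.58 Å.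

Does the barrier go along with the H5-O4 distance in this pair?

In this pair the lower barrier in electronic energy above the separated molecules at ωB97M-V/def2-TZVP//B3LYP-D3(BJ)/def2-SVP in the gas phase goes with the longer H5-O4 distance at the transition state.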